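In `O=c1o[cH:6][cH:9][cH:4][cH:5]1.CCC[CH:1]=[CH2:8]>>CCC[C@H:1]1[C@@H:5]2C(=O)O[C@@H:6]([CH:9]=[CH:4]2)[CH2:8]1`, C5-C1 and C6-C8 must form, and C9-C6, C5-C4 and C1-C8 each drop to a single bond. The step drawn here, read from left to right, is a Diels-Alder reaction of a 2-pyrone with an alkene. The pyrone is a six-membered ring of five carbon atoms and one oxygen atom. Its ring oxygen is bonded to C6 and to the carbonyl carbon, and that carbonyl carbon is bonded to C5, which places an ester group within the ring. As drawn, the ring carries double bonds at C9-C6 and C5-C4, joined through the single bond C4-C9. Each of C6, C9, C4 and C5 bears one hydrogen. The alkene has a terminal methylene end at C8, and C1 bears one hydrogen and a propyl group. In the product, C4-C9 rises to a double bond. The product is bicyclic: a new six-membered carbocycle runs through C5, C4, C9, C6, C8 and C1. C5 now bears C1 beside the carbonyl carbon, and C6 bears C8 beside the ring oxygen. Geometries from B3LYP-D3(BJ)/def2-SVP; on them electronic energies in the gas phase, barriers from the separated molecules. +3.3 kcal/mol: by so much this step's barrier moves from B3LYP-D3(BJ)/def2-SVP, 16.3 kcal/mol, to B3LYP-D3(BJ)/def2-TZVP, 19.6 kcal/mol. Eight of ten of the 180 steps of its class computed alike show a move between +4.0 kcal/mol and +6.1 kcal/mol, with a median of +4.8 kcal/mol: this step lies under the lower end of that span. Take the barrier at B3LYP-D3(BJ)/def2-SVP of a next step computed alike and add the median of its class; the barrier at B3LYP-D3(BJ)/def2-TZVP should lie within 1.3 kcal/mol of that: eight of ten or more of the counted steps lay inside. If nothing is added, this step's barrier at B3LYP-D3(BJ)/def2-SVP is 3.3 kcal/mol off the one at B3LYP-D3(BJ)/def2-TZVP; once the median is added the distance is 1.5 kcal/mol (the sum: 21.1 kcal/mol): outside the allowance. This step is not among the 180 steps counted.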